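Which groups sit on the reacting atoms of `[CH2:9]=[N+:5]=[N-:7].C[C:4](CO)=[CH2:3]>>C[C@:4]1(CO)[N:7]=[N:5][CH2:9][CH2:3]1`? C4 carries a methyl group and a hydroxymethyl group, and C3 next to it is a methylene end. C9 is the methylene carbon of the diazo compound, and N7 is its terminal nitrogen, bonded to N5 alone. As drawn, from left to right, this step is a 1,3-dipolar cycloaddition of a diazo compound to an alkene.

What stands on each side? On the left are diazomethane, with a positive formal charge on N5 and a negative one on N7, and an unsaturated alcohol. On the right is a single molecule without formal charges: a ring of five atoms, in the order C4, N7, N5, C9, C3. C4 is drawn there as a stereocentre.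

Which bonds differ between the two sides? C9-C3 is a new bond, and N7-C4 is a new bond. C9-N5 drops to a single bond. C3-C4 drops to a single bond.

Electronic energies in the gas phase are used throughout; only the level of the energy changes: the geometries are those of B3LYP-D3(BJ)/def2-SVP; a reaction energy is the difference between the separate, relaxed molecules of the two sides. From B3LYP/def2-SVP to B3LYP-D3(BJ)/def2-SVP this step's reaction energy goes from -31.2 kcal/mol to -37.0 kcal/mol; that is a shift of -5.8 kcal/mol.

Within the class, over 719 counted steps, the median shift is -7.8 kcal/mol, with eight of ten between -9.7 kcal/mol and -6.3 kcal/mol; among those counted, this step lies over that span.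

As to a further step of the class, take 7.8 kcal/mol off its reaction energy at B3LYP/def2-SVP to estimate the one at B3LYP-D3(BJ)/def2-SVP, give or take 1.9 kcal/mol, that span's farthest reach from its median; it is the shift's spread that the margin measures: how near either level comes to the true value is another matter. Worked on this step, -31.2 kcal/mol less 7.8 kcal/mol makes -39.0 kcal/mol, where B3LYP-D3(BJ)/def2-SVP gives -37.0 kcal/mol; 2.0 kcal/mol apart, outside the margin.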